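`[CH3:10][CH3:6].O[C:3]1=[C:7]=[CH:5]1`

The forecaster could see the two drawn reactants, the two drawn products and the list of bonds that change; it could see no geometry of the saddle point, no bond order and no energy. The reactants are ethane, `[CH3:10][CH3:6]`, and a three-membered carbon ring with a hydroxyl group on C3, `O[C:3]1=[C:7]=[CH:5]1`, in which C7 is drawn with a double bond to each of its two ring neighbours. The products are `[CH2:10]=[CH2:6]` and `O[CH:3]1[CH:7]=[CH:5]1`. Between the two sides, H6-C3 forms and H10-C7 forms, while C6-H6 breaks and C10-H10 breaks. C6-C10 rises to a double bond. In the product ring C3 bears the hydroxyl group and the former H6, C7 bears the former H10, and the one remaining double bond is drawn between C7 and C5. The reacting atoms form a ring of six atoms at the transition state.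

The forecaster reasoned that the small ring with its two cumulated double bonds is very high in energy. It reasoned that adding the two hydrogens removes one of these double bonds, and that this should give the step a large driving force. From that driving force the forecaster concluded that the transition state would be early, with the ethane bonds to hydrogen expected to be stretched only a little and the new bonds to the ring expected to be long. The forecaster thought that weakening two strong bonds to hydrogen at once should cost much energy, but it expected the gain on the acceptor's side to bring the barrier well down. The forecaster argued that the hydroxyl group polarises the ring, so that H6 could arrive at C3 somewhat like a proton (a mistake, since this π donor makes C7, not C3, the nucleophilic end of their double bond), while H10 was expected to arrive at C7 like a hydrogen atom. The two new bonds should therefore be unequal, in the forecaster's view, with H6-C3 expected to be the longer one.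

The RGD1 data set gives the saddle point and the energies: electronic energies at B3LYP-D3/TZVP in the gas phase, each side as the set optimised it, each molecule on its own. Ours, on the set's geometries, are the bond orders (Wiberg, IAO basis) and the IAO charges, at B3LYP-D3(BJ)/def2-SVP. The set assigned the saddle point to this reaction with a trained classifier, and it reports no path followed from it at a DFT level.

The geometry of the saddle point comes before the energies, and of the two new bonds the one to the oxygen-bearing carbon is taken up here. The optimised structure has H6-C3 at 1.57 Å at the transition state, opposite C6-H6 at 1.23 Å on the ethane side of the same hydrogen. For this contact, the forecast of 1.55 Å for H6-C3 was 0.02 Å too short, which counts as a hit. The other hydrogen sits between C10 and C7, where the calculation finds H10-C7 at 1.16 Å and C10-H10 at 1.71 Å. The forecast of 1.45 Å for H10-C7 was 0.29 Å too long.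

The bond orders describe the same picture in another measure. Of the two new bonds, the bond order of H6-C3 at the transition state, 0.27, is smaller than that of H10-C7, 0.75; of the two ethane bonds to hydrogen, the bond order of C10-H10 at the transition state, 0.19, is smaller than that of C6-H6, 0.65. Set against each bond's change between reactant and product, H10-C7 stands at 81% of its change in bond order at the transition state, and C10-H10 stands at 81% of its change in bond order. For the hydrogen at the other corner, H6-C3 stands at 29% of its change in bond order, and C6-H6 stands at 32% of its change in bond order. The carbon frame on the ethane side shows a bond order of 1.28 for C6-C10, and the unevenness of the whole is expressed by a synchronicity of 0.70 at the transition state. What remains is the position of the saddle point between the two sides: on average the four forming and breaking bonds stand at 56% of their change in bond order at the transition state. On that question, the blind forecast that the transition state would be early does not hold: this is a central transition state.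

The energies come next. The data set's values yield a reaction energy that comes to -12.3 kcal/mol. For the way back they give a 59.1 kcal/mol reverse barrier above the separate products. In the forward direction the saddle point stands at a barrier above the separate reactants that comes to 46.8 kcal/mol. Against this height, the blind forecast of 33.0 kcal/mol for the barrier was 13.8 kcal/mol too low.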